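In `CO[B:1](OC)[CH2:9]/[CH:4]=[CH:7]/c1ccccc1Cl>>CO[B:1](OC)[C@H:7](c1ccccc1Cl)[CH:4]=[CH2:9]`, the left side has B1 bearing two methoxy groups and bonded to the methylene carbon C9. C9 is joined to C4, and C4 is double-bonded to C7, which carries an ortho-chlorophenyl ring. On the right side, B1 sits on C7, which keeps the ring, and C4 and C9 form a terminal vinyl group. Thus B1-C7 forms and B1-C9 breaks, while C9-C4 rises to a double bond and C4-C7 drops to a single bond.

The step drawn here, read from left to right, is a 1,3-borotropic shift of an allylboron compound.

From these structures alone, the forecaster pictured boron bridging C9 and C7 in a cyclic arrangement. It reasoned that the empty p orbital of boron would accept density from the allyl pi system. The forecaster assumed that no radical or ionic intermediate would be needed. Boron should partly give up its conjugation with the two methoxy groups, and that was expected to raise the barrier. The same groups should dampen the Lewis acidity of boron and weaken the bridging interaction. The forecaster concluded that the barrier would be that of a moderated concerted rearrangement.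

For the energy of the step, the loss of conjugation between the alkene and the ring was expected to cost energy. The forecaster judged that a terminal alkene would be less stable than the internal one. The new bond to a secondary carbon beside the ortho-substituted ring should be somewhat weaker than the old bond to a primary carbon. A small benzylic stabilisation should offset part of this. The forecaster concluded that the product would lie uphill of the reactant.

What follows is electronic energy at ωB97M-V/def2-TZVP on geometries from B3LYP-D3(BJ)/def2-SVP in the gas phase wherever nothing else is named, with each barrier counted from the minimum at the reactant end of the path. The shift has to cross a 41.1 kcal/mol barrier in electronic energy above the minimum at the reactant end of the path at ωB97M-V/def2-TZVP//B3LYP-D3(BJ)/def2-SVP in the gas phase. The blind forecast of 26.0 kcal/mol for the barrier in electronic energy above the minimum at the reactant end of the path at ωB97M-V/def2-TZVP//B3LYP-D3(BJ)/def2-SVP in the gas phase lies 15.1 kcal/mol under the calculated value.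

Taken with zero-point energy, the same saddle point shows a 39.8 kcal/mol barrier in electronic energy with zero-point energy above the minimum at the reactant end of the path at ωB97M-V/def2-TZVP//B3LYP-D3(BJ)/def2-SVP in the gas phase. In enthalpy the step shows a 39.4 kcal/mol barrier in enthalpy above the minimum at the reactant end of the path at ωB97M-V/def2-TZVP//B3LYP-D3(BJ)/def2-SVP in the gas phase. Free energy gives a 41.6 kcal/mol barrier in free energy (harmonic, 1 atm) above the minimum at the reactant end of the path at ωB97M-V/def2-TZVP//B3LYP-D3(BJ)/def2-SVP in the gas phase, and the molar standard state gives a 41.6 kcal/mol barrier in free energy (harmonic, 1 M) above the minimum at the reactant end of the path at ωB97M-V/def2-TZVP//B3LYP-D3(BJ)/def2-SVP in the gas phase. The treatment of low modes after Grimme gives each vibration an entropy between that of a harmonic oscillator and that of a free rotor, closer to the rotor the softer the vibration, while zero-point energy and enthalpy stay harmonic. This treatment gives a 40.9 kcal/mol barrier in free energy (low modes after Grimme, 1 atm) above the minimum at the reactant end of the path at ωB97M-V/def2-TZVP//B3LYP-D3(BJ)/def2-SVP in the gas phase, and the molar standard state gives a 40.9 kcal/mol barrier in free energy (low modes after Grimme, 1 M) above the minimum at the reactant end of the path at ωB97M-V/def2-TZVP//B3LYP-D3(BJ)/def2-SVP in the gas phase.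

Turning to the level of theory, on the geometries optimised at B3LYP-D3(BJ)/def2-SVP, the saddle point's and those of the minima on both sides, the barrier in electronic energy above the minimum at the reactant end of the path in the gas phase comes to 41.6 kcal/mol at B3LYP-D3(BJ)/def2-SVP, 44.1 kcal/mol at B3LYP-D3(BJ)/def2-TZVP, 39.5 kcal/mol at M06-2X/6-311+G(d,p), 39.9 kcal/mol at ωB97X-D/def2-SVP and 41.1 kcal/mol at ωB97M-V/def2-TZVP. Level by level, set against B3LYP-D3(BJ)/def2-SVP, B3LYP-D3(BJ)/def2-TZVP//B3LYP-D3(BJ)/def2-SVP raises the barrier, counted from the minimum at the reactant end of the path, by 2.4 kcal/mol, both in electronic energy in the gas phase. In the same comparison, set against B3LYP-D3(BJ)/def2-SVP, M06-2X/6-311+G(d,p)//B3LYP-D3(BJ)/def2-SVP lowers the barrier, counted from the minimum at the reactant end of the path, by 2.1 kcal/mol, both in electronic energy in the gas phase. Likewise, set against B3LYP-D3(BJ)/def2-SVP, ωB97X-D/def2-SVP//B3LYP-D3(BJ)/def2-SVP lowers the barrier, counted from the minimum at the reactant end of the path, by 1.7 kcal/mol, both in electronic energy in the gas phase.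

The step closes with a reaction energy in electronic energy between the minima at the two ends of the path at ωB97M-V/def2-TZVP//B3LYP-D3(BJ)/def2-SVP in the gas phase that comes to 2.7 kcal/mol. The blind forecast of 5.0 kcal/mol for the reaction energy in electronic energy between the minima at the two ends of the path at ωB97M-V/def2-TZVP//B3LYP-D3(BJ)/def2-SVP in the gas phase lies 2.3 kcal/mol over the calculated value. The geometry's own level returns a reaction energy in electronic energy between the minima at the two ends of the path at B3LYP-D3(BJ)/def2-SVP in the gas phase that comes to 4.6 kcal/mol.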